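As drawn, `CC(=O)c1cccc([C:7]#[N+:5][S-:8])c1` presents a chain of three reacting atoms. C7 carries the aryl ring, whose acetyl group stands meta to it; N5 sits in the middle and bears a formal positive charge; S8 is the other end, bears a formal negative charge and has no substituent at all. The partner `[CH2:9]=[CH:6]C` has two unlike ends as well: C6 bears the methyl group and one hydrogen, and C9 is a bare methylene end. Each end of the chain can meet either end of the double bond, which leaves two ring closures to draw.

In one closure, C7-C9 and S8-C6 form and the substituted carbon ends up at sulfur: `CC(=O)c1cccc([C:7]#[N+:5][S-:8])c1.C[CH:6]=[CH2:9]>>CC(=O)c1cccc([C:7]2=[N:5][S:8][C@H:6](C)[CH2:9]2)c1`. In the other, C7-C6 and S8-C9 form and the substituted carbon ends up at carbon: `CC(=O)c1cccc([C:7]#[N+:5][S-:8])c1.C[CH:6]=[CH2:9]>>CC(=O)c1cccc([C:7]2=[N:5][S:8][CH2:9][C@H:6]2C)c1`. Both products, `CC(=O)c1cccc([C:7]2=[N:5][S:8][C@H:6](C)[CH2:9]2)c1` and `CC(=O)c1cccc([C:7]2=[N:5][S:8][CH2:9][C@H:6]2C)c1`, hold a five-membered ring with nitrogen and sulfur side by side. C6-C9 drops to a single bond and C7-N5 drops from a triple to a double bond on either path.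

The forecaster reasoned that the aryl-bearing C7 would bond more readily to the bare C9. It reasoned that sulfur would tolerate a neighbouring methyl group better than C7, because its bonds should be long. The forecaster thought that positive character would build on the alkene carbon still unbonded once C7 had attacked. That charge should be better placed on the methyl-bearing C6 than on the primary C9. The forecaster expected that the path joining S8 to C6 would have the lower barrier. The forecaster judged that the gap would be clear but small, because the methyl group should be small and the alkene should be only weakly polarized.

Barriers are counted from the separated molecules; unless something else is named they are given in electronic energy, in the gas phase, at ωB97M-V/def2-TZVP//B3LYP-D3(BJ)/def2-SVP. For the order of the two paths, the blind forecast that the substituted carbon at sulfur path would have the lower barrier holds: the barrier in electronic energy above the separated molecules at ωB97M-V/def2-TZVP//B3LYP-D3(BJ)/def2-SVP in the gas phase on the substituted carbon at sulfur path, 9.1 kcal/mol, is lower than that on the substituted carbon at carbon path, 10.2 kcal/mol. The blind forecast of 2.0 kcal/mol for the gap by which the substituted carbon at sulfur path would lie below the other, both barriers taken in electronic energy above the separated molecules at ωB97M-V/def2-TZVP//B3LYP-D3(BJ)/def2-SVP in the gas phase, came out 0.9 kcal/mol too large, which counts as a hit.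

Each saddle point holds two partly made bonds, and their lengths and progress can be read path by path. By bond order is meant the Wiberg bond order in the IAO basis, at B3LYP-D3(BJ)/def2-SVP. Start from the closure that joins C7 to C9 and S8 to C6. There the saddle point shows C7-C9 at 2.25 Å and S8-C6 at 2.82 Å at the transition state of the substituted carbon at sulfur path. On average the two forming bonds stand at 26% of their change in bond order. Turn then to the closure that joins C7 to C6 and S8 to C9, where the saddle point shows C7-C6 at 2.28 Å and S8-C9 at 2.72 Å at the transition state of the substituted carbon at carbon path. On average the two forming bonds stand at 28% of their change in bond order. As to position along the path, the transition state is early in both paths.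

Between the two routes, the substituted carbon at sulfur path is favoured over the substituted carbon at carbon path, of the paths computed. In numbers, the barrier in electronic energy above the separated molecules at ωB97M-V/def2-TZVP//B3LYP-D3(BJ)/def2-SVP in the gas phase of the substituted carbon at sulfur path lies 1.1 kcal/mol below that of the substituted carbon at carbon path.

What separates the two transition states? How far bond making has come is one thing to compare, and the mean share of their change in bond order that the two forming bonds have made at the transition state of the substituted carbon at carbon path, 28%, and that at the transition state of the substituted carbon at sulfur path, 26%, are about the same. Synchronicity is the second measure to set side by side: the synchronicity at the transition state of the substituted carbon at sulfur path, 0.91, is smaller than that at the transition state of the substituted carbon at carbon path, 0.97. The two products can be compared as well, and the reaction energy in electronic energy between the separate, relaxed molecules of the two sides at ωB97M-V/def2-TZVP//B3LYP-D3(BJ)/def2-SVP in the gas phase on the substituted carbon at carbon path, -53.3 kcal/mol, and that on the substituted carbon at sulfur path, -54.0 kcal/mol, are about the same. Last, to set beside that gap, the barrier in electronic energy above the separated molecules at B3LYP-D3(BJ)/def2-SVP in the gas phase on the substituted carbon at sulfur path, 4.5 kcal/mol, is lower than that on the substituted carbon at carbon path, 5.9 kcal/mol.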